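How high is the barrier when this gold complex closes its ring? The drawing sets out the step: `[Au+:1]<-1(<-[C:4]2N(C(C)=C(N2C)C)C)<-[C:2](#[C:6]1c1cccc(c1[NH2:3])-c1[n:7]nc(o1)Nc1ccc2c(c1)OCCO2)C>>[Au:1]([C:6]1c2cccc(c2[NH2+:3][C:2]=1C)-c1oc(Nc2cc3OCCOc3cc2)n[n:7]1)<-[C:4]1N(C)C(C)=C(C)N1C`. The step is the closure of a five-membered ring by a neighbouring heteroatom on a gold-bound alkyne. In the starting complex Au1 holds a tetramethyl imidazolylidene carbene. The same metal holds the alkyne side-on through C2 and C6. C2 carries a methyl group, and C6 is bonded to a benzene ring whose next carbon carries the amino nitrogen N3, with H3 on it. The carbon beyond that one carries an oxadiazole ring containing N7. As drawn, C2-N3 forms, and Au1-C2 breaks. The source of both geometries and energies is OrbMol v2 (a neural network potential). The system carries a single positive charge in all, and the counterion was left out.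

The forecaster was given the drawing, the kind of step, the method and a note on the starting form, but no number. The forecaster took the carbene for a strong donor that left the gold a moderate activator yet stabilised the vinyl gold forming as the ring closed. It reasoned that the methyl group on C2 could hold positive charge, so the metal ought to slip toward C6 and leave C2 electrophilic. N3 seemed a poor nucleophile, its lone pair shared with the ring and further weakened by the electron-poor oxadiazole, which probably also held a hydrogen of N3 through N7 at some cost to disturb. The endo closure, it judged, forced an awkward approach and a strong bend of the alkyne, pointing to a moderate barrier and a saddle point that was not very early. For the final form it weighed a strong carbon-nitrogen bond and a strong gold-vinyl bond against a nonaromatic ammonium nitrogen with no base at hand. Hydrogen bonding to N7 and the spread of charge toward the gold recovered part of that cost, and it settled on modest exothermicity.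

OrbMol v2 aims to copy ωB97M-V/def2-TZVPD, and a small network taught at that level on like steps corrected the electronic energies. Zero-point energy is left out of the electronic energies. Barriers count from the starting form, as gas-phase electronic energy. The computation finds a barrier of 13.5 kcal/mol. The barrier belongs to one starting conformer. On the barrier the forecaster gave 14.0 kcal/mol, which is 0.5 kcal/mol too high. Counted from the start, the final form is 12.1 kcal/mol lower, and the profile carries a return barrier of 25.6 kcal/mol. The guess of -8.0 kcal/mol for end minus start came out 4.1 kcal/mol too high.

The geometry completes the account. C2-N3 is 2.28 Å at the top of the barrier and 1.51 Å in the final form. For C2-N3 at the saddle point the guess was 1.97 Å, 0.31 Å too short. Au1-C2 comes to 2.70 Å at the top of the barrier, against 2.23 Å in the starting form and 3.05 Å in the final form. On Au1-C2 at the saddle the forecaster named 2.55 Å, which is 0.15 Å too short. Au1-C6 measures 2.09 Å at the top of the barrier, against 2.22 Å in the starting form and 2.05 Å in the final form. At the top of the barrier C6-C2 reads 1.26 Å; it is 1.23 Å in the starting form and 1.34 Å in the final form. The angle Au1-C6-C2 goes from 75° in the starting form to 104° at the top of the barrier and to 127° in the final form. At the top of the barrier the angle C4-Au1-C6 is 177°, in the final form 180°. The contact H3···N7 runs from 1.9 Å through 2.0 Å at the top of the barrier to 2.5 Å.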